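The bonds to be made and broken, each named by its atom labels, stand in this drawing: `C[Si](C)(C)[CH:1]=[N+:3]=[N-:6].FC(F)[C:4]#[CH:2]>>C[Si](C)(C)[C@@H:1]1[N:3]=[N:6][C:4](C(F)F)=[CH:2]1`. The step drawn here, read from left to right, is a 1,3-dipolar cycloaddition of a diazo compound to an alkyne. The left side holds two separate molecules. One, `C[Si](C)(C)[CH:1]=[N+:3]=[N-:6]`, is trimethylsilyldiazomethane: its diazo carbon C1 bears one hydrogen and the trimethylsilyl group, and the chain of C1, N3 and N6 carries a formal positive charge on N3 and a formal negative charge on N6. The other, `FC(F)[C:4]#[CH:2]`, is a terminal alkyne with C2-C4 drawn as a triple bond: C2 bears a hydrogen and C4 bears the difluoromethyl group. The right side holds one neutral molecule, `C[Si](C)(C)[C@@H:1]1[N:3]=[N:6][C:4](C(F)F)=[CH:2]1`, with a ring of five atoms running C1, C2, C4, N6, N3. Two bonds form. C1-C2 joins the silicon-bearing carbon of the diazo compound to the hydrogen-bearing carbon of the alkyne, and N6-C4 joins the terminal nitrogen to the alkyne carbon that holds the difluoromethyl group. No connection between two atoms breaks. C1-N3 drops to a single bond, and C2-C4 drops to a double bond. The formal charges on N3 and N6 are gone on the product side. C1 is drawn as a stereocentre in the product. The class is one in which two molecules become one; a reaction energy here is the product side's energy less the reactant side's, taken between the separate, relaxed molecules of the two sides; geometries, harmonic frequencies and energies are all computed at B3LYP-D3(BJ)/def2-SVP in the gas phase; each species counts as an ideal gas at 1 atm, 298.15 K. This step's reaction energy: -61.7 kcal/mol in electronic energy, -43.2 kcal/mol in free energy; the correction is +18.5 kcal/mol. +15.0 kcal/mol is the entropy term by itself: two freely moving molecules have become one, which trades translation and rotation for vibration; the remaining +3.5 kcal/mol of the correction comes from zero-point energy and thermal enthalpy. Taking every class together, over 22,021 computed steps in which two molecules become one, none larger than 28 non-hydrogen atoms, the median of the corrections is +18.1 kcal/mol and four in five fall between +16.1 kcal/mol and +19.7 kcal/mol; without a class to go by, the estimate is the electronic reaction energy plus 18.1 kcal/mol, give or take 2.0 kcal/mol. That margin comes from the classes counted, most of them cycloadditions, and does not hold for every class: many steps that join two molecules add only about 15 kcal/mol. Counting this class alone, 479 steps give a median correction of +17.6 kcal/mol, four in five between +15.8 kcal/mol and +19.3 kcal/mol; this step lies inside that range. For a further step of the class: add 17.6 kcal/mol to its electronic reaction energy to obtain the one in free energy; margin 1.8 kcal/mol, that range's farthest reach from its median; the two margins come from how far the corrections scatter; the error of the level itself is in neither. Here the rule by the count of molecules yields -43.6 kcal/mol and the calculation -43.2 kcal/mol: a gap of 0.4 kcal/mol, inside that rule's margin of 2.0 kcal/mol. The class's rule, worked likewise: -61.7 kcal/mol plus 17.6 kcal/mol gives -44.1 kcal/mol, 0.9 kcal/mol from the computed -43.2 kcal/mol, inside the class's margin of 1.8 kcal/mol; of the two the rule by the count of molecules lands nearer.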